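In `CO[C@@H:2]1[C:4](=O)[CH:5]=[C:1]1C1CC1>>CO/[CH:2]=[C:1](/C1CC1)[CH:5]=[C:4]=O`, the four-membered ring carries a methoxy group on C2 and a cyclopropyl group on C1. The step drawn here, read from left to right, is an electrocyclic ring opening of a cyclobutenone to a vinylketene. The reactant is a cyclobutenone: C4 is the ketone carbon, C1 and C5 are the two ends of the ring alkene, and C2 is the stereocentre of the ring, bearing one hydrogen and the methoxy oxygen. C5 bears one hydrogen and joins the alkene to the ketone carbon. The bond that breaks is C4-C2, and the ring opens there to a chain. C1-C2 rises to a double bond, C5-C1 drops to a single bond, and C4-C5 rises to a double bond. The product is a vinylketene, with C5 and C4 as the ketene carbons and C1 and C2 as the vinyl carbons. Its alkene is drawn with the methoxy group and C5 on the same side, and the stereocentre of the reactant has become an alkene carbon.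

A barrier is counted from the reactant at its lowest located minimum; every structure stays as optimised in the gas phase; a solvent model changes the energy alone; one level serves throughout, B3LYP-D3(BJ)/def2-SVP, and the energies are electronic. This step's barrier is 34.3 kcal/mol in the gas phase and 34.7 kcal/mol in a conductor-like polarizable continuum model of toluene; that makes a shift of +0.4 kcal/mol. Taking the 919 counted steps of the class together, the barrier shifts by a median of +0.8 kcal/mol, in eight of ten steps by +0.3 kcal/mol to +1.1 kcal/mol; this step belongs to those counted and lies within that span. Where a further step of this class comes in, the estimate of the barrier in the conductor-like model of toluene is the value in the gas phase plus 0.8 kcal/mol, plus or minus 0.5 kcal/mol, the farthest that the span runs from its median; the margin speaks of the shift alone and leaves open whether the continuum model is right; with 0.5 kcal/mol of margin on 0.8 kcal/mol, eight cases of ten share the sign of the shift, while its size runs from +0.3 kcal/mol to +1.1 kcal/mol. With this step's own numbers the rule reads 34.3 kcal/mol plus 0.8 kcal/mol, or 35.1 kcal/mol; the calculation in the conductor-like model of toluene gives 34.7 kcal/mol, so that 0.4 kcal/mol lies between the two, inside the margin; the barrier in the gas phase, left as it is, lies just as far from the value computed in the conductor-like model of toluene, 0.4 kcal/mol.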